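The forecaster began from the drawn reaction, the bonds that change, the level and the medium, and it saw no number of the calculation. The reaction is `CC[C:3](/[CH:5]=[CH:7]\C)=[O:2].C[CH:9]=[CH2:8]>>CC[C:3]1=[CH:5][C@@H:7](C)[C@H:9](C)[CH2:8][O:2]1`. As drawn, from left to right, this step is a hetero-Diels-Alder reaction of a heterodiene with an alkene. Partner A is `C/[CH:7]=[CH:5]\[C:3](=[O:2])CC`, which bears O2, C3, C5 and C7, and partner B is `[CH2:8]=[CH:9]C`, which bears C8 and C9.

In partner A the atoms O2, C3, C5 and C7 form a chain of four atoms. C3 carries an ethyl group and C7 a methyl group. In partner B, C9 carries the methyl group and C8 is the methylene end. Bonds C7-C9 and O2-C8 form and close a ring of six atoms. C5-C3 rises to a double bond, while C7-C5, C3-O2 and C9-C8 each drop to a single bond.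

The forecaster reasoned that the two partners would be poorly matched in energy, with partner A an electron-poor diene and partner B only weakly electron-rich. It expected the ethyl group on C3 and the methyl group on C7 to push the barrier up. It reasoned that bringing two molecules together would add an entropic cost to a free-energy barrier. The forecaster reasoned that C7-C9 would be the natural site of bonding at the transition state. It expected O2-C8 to stay noticeably longer as a bond from a hard oxygen to a terminal methylene. Both distances should remain away from their product values, and the bonding atoms should already be pyramidalised. The forecaster concluded that the transition state should sit roughly midway along the path.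

The calculation now takes up the same questions in turn, starting from the energies. The level is ωB97M-V/def2-TZVP//B3LYP-D3(BJ)/def2-SVP in the gas phase, the energies are given in free energy (harmonic, 1 M) and a barrier is counted from the separated molecules, unless something else is named. Taken from end to end, the step has a reaction energy that comes to -11.0 kcal/mol in free energy (harmonic, 1 M) between the separate, relaxed molecules of the two sides at ωB97M-V/def2-TZVP//B3LYP-D3(BJ)/def2-SVP in the gas phase. The path runs in one stage. In the split by partner, the 24.0 kcal/mol of electronic energy to distort partner A, the 11.9 kcal/mol of electronic energy to distort partner B and the electronic interaction energy of -12.2 kcal/mol between them add up to the barrier of 23.7 kcal/mol in electronic energy above the separated molecules at B3LYP-D3(BJ)/def2-SVP in the gas phase.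

Going from the gas phase to the SMD (solvation model based on density) continuum model of toluene at B3LYP-D3(BJ)/def2-SVP, in electronic energy, raises the barrier, counted from the separated molecules, by 1.5 kcal/mol. Going from the gas phase to the SMD (solvation model based on density) continuum model of acetonitrile at B3LYP-D3(BJ)/def2-SVP, in electronic energy, raises the barrier, counted from the separated molecules, by 1.7 kcal/mol.

Turning to free energy, on the geometries optimised at B3LYP-D3(BJ)/def2-SVP, the saddle point's and those of the minima on both sides, the barrier in free energy (harmonic, 1 M) above the separated molecules in the gas phase comes to 37.7 kcal/mol at B3LYP-D3(BJ)/def2-SVP, 36.6 kcal/mol at B3LYP-D3(BJ)/6-31G(d), 41.8 kcal/mol at M06-2X/6-311+G(d,p), 38.4 kcal/mol at PBE0-D3(BJ)/def2-TZVP and 43.7 kcal/mol at ωB97M-V/def2-TZVP. The blind forecast of 36.0 kcal/mol for the barrier in free energy (harmonic, 1 M) above the separated molecules at ωB97M-V/def2-TZVP//B3LYP-D3(BJ)/def2-SVP in the gas phase was 7.7 kcal/mol too low.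

The lengths of the two forming bonds are the next question. The optimised structure has C7-C9 measuring 2.07 Å at the transition state, against C7-C9 measuring 1.55 Å at the product end of the path. The blind forecast of 2.15 Å for C7-C9 at the transition state was 0.08 Å too long, which counts as a hit. The other forming bond has O2-C8 measuring 2.11 Å, against O2-C8 measuring 1.42 Å at the product end of the path. The blind forecast of 2.40 Å for O2-C8 at the transition state was 0.29 Å too long.

Bond orders and charges take up the look of the saddle point. The charges are IAO charges and the bond orders are of Wiberg's kind, in the IAO basis, at B3LYP-D3(BJ)/def2-SVP. The forming bonds stand at a C7-C9 bond order of 0.45 at the transition state and an O2-C8 bond order of 0.33. Along the chain of partner A the calculation has a C5-C3 bond order of 1.37, a C7-C5 bond order of 1.36 and a C3-O2 bond order of 1.47. In partner B there is a C9-C8 bond order of 1.46.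

The methylene end of partner B shows a charge of -0.30 e on C8 at the reactant end of the path and a charge of -0.15 e on C8 at the transition state. The oxygen shows a charge of -0.43 e on O2 at the reactant end of the path and a charge of -0.45 e on O2 at the transition state.

Last comes the position of the saddle point along the path. C7-C9 has covered 46% of the way to its product bond order, and O2-C8 has covered 35% of the way to its product bond order. The two forming bonds have made 41% of their change in bond order on average. The blind forecast that the transition state would be central holds: this is a central transition state.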